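What can be read off the drawing before any energy is named? The reaction `C/[N+:5]([CH2-:1])=[CH:2]/C.C[Se][CH:6]=[CH2:3]>>C[Se][C@@H:6]1[C@@H:2](C)[N:5](C)[CH2:1][CH2:3]1` joins the three-atom unit C1, N5 and C2 to the alkene carbons C3 and C6. N5 and C2 each carry a methyl group, and C1 is a bare methylene end. C3 is a bare methylene end as well, and C6 carries the methylseleno group. C1-C3 and C2-C6 are the two new bonds. The product `C[Se][C@H]1CCN(C)[C@@H]1C` has a five-membered ring.

What is changed? One group: the alkene `[CH2:3]=[CH:6][Se]C` gives way to `[CH2:3]=[CH:6]C(F)(F)F`, with a trifluoromethyl group in the same place. C6 is an atom that gains a bond. The change therefore sits directly on a reacting atom.

What should one expect from the structures alone? The forecaster reasoned that the trifluoromethyl group would pull electron density out of the alkene and lower its empty orbital. That should make the approach of the other partner easier. The forecaster pictured the methylseleno group as a donor that would push density toward the terminal carbon. That should be the wrong direction for an electron-rich partner. The forecaster concluded that the trifluoromethyl member would have the lower barrier, and it also guessed how wide the gap would be.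

Now the barriers themselves. Unless something else is named, an energy here is an electronic energy at ωB97M-V/def2-TZVP on geometries from B3LYP-D3(BJ)/def2-SVP in the gas phase and a barrier is counted from the separated molecules. The blind forecast that the trifluoromethyl member would have the lower barrier holds: the barrier in electronic energy above the separated molecules at ωB97M-V/def2-TZVP//B3LYP-D3(BJ)/def2-SVP in the gas phase for the methylseleno member, -1.3 kcal/mol, is higher than that for the trifluoromethyl member, -5.0 kcal/mol. On the size of the gap, the blind forecast of 3.0 kcal/mol for the gap by which the trifluoromethyl member would lie below the other, both barriers taken in electronic energy above the separated molecules at ωB97M-V/def2-TZVP//B3LYP-D3(BJ)/def2-SVP in the gas phase, came out 0.7 kcal/mol too small, which counts as a hit.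

What does the one group do to the barrier, counted from one member to the other? In the calculation, the barrier in electronic energy above the separated molecules at ωB97M-V/def2-TZVP//B3LYP-D3(BJ)/def2-SVP in the gas phase of the methylseleno member lies 3.7 kcal/mol above that of the trifluoromethyl member.

A barrier alone leaves open how the bonds stand at each transition state. The charges are IAO charges and the bond orders are of Wiberg's kind, in the IAO basis, at B3LYP-D3(BJ)/def2-SVP. The varied group stands on C6. The bond to ask about is C2-C6, and beside it C1-C3. How far has each come? The computed structures say that C1-C3 and C2-C6 are about equally far along at the transition state of the trifluoromethyl member, and at the transition state of the methylseleno member, C1-C3 and C2-C6 are about equally far along. And where on the path do these structures stand? The transition state is early in both members.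

Does the atom that bears the group look different at that point? C6 is the atom to check. The calculation finds that the charge on C6 at the transition state of the trifluoromethyl member, -0.25 e, is more positive than that at the transition state of the methylseleno member, -0.31 e. What of the other measures of the two structures? Computed side by side, the two members are about the same in the mean share of their change in bond order that the two forming bonds have made, the charge on C2, the charge on C1, the charge on C3 and the synchronicity, all at the transition state.

Where does the step end? As computed, the reaction energy in electronic energy between the separate, relaxed molecules of the two sides at ωB97M-V/def2-TZVP//B3LYP-D3(BJ)/def2-SVP in the gas phase for the methylseleno member, -71.7 kcal/mol, is higher than that for the trifluoromethyl member, -76.5 kcal/mol.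

And how far does the difference between the members hang on the method? Here the calculation has it that the barrier in electronic energy above the separated molecules at B3LYP-D3(BJ)/def2-SVP in the gas phase for the methylseleno member, -4.5 kcal/mol, is higher than that for the trifluoromethyl member, -9.1 kcal/mol.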